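One group is all that separates these two reactions: an oxazol-2-yl ring in one, an acetoxymethyl group in the other. Here is the oxazol-2-yl member: `C/[N+:7]([CH2-:1])=[CH:5]/C.c1coc(C[C:6]#[CH:9])n1>>C[N:7]1[CH2:1][C:6](Cc2ncco2)=[CH:9][C@H:5]1C`. The acetoxymethyl member uses the same `[CH2-]/[N+](C)=C\C`, with the alkyne `C#CCCOC(C)=O` taking the place of `C#CCc1ncco1`.

The drawing tells me what has to happen in both. C1 and C5 are the two ends of the unit around N7, and they add across the triple bond between C6 and C9. Two bonds form, C5-C9 and C1-C6, while C5-N7 drops to a single bond and C6-C9 to a double bond. The product `C[N:7]1[CH2:1][C:6](Cc2ncco2)=[CH:9][C@H:5]1C` carries a new ring of five atoms: N7, C1, C6, C9 and C5.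

Now to where the change sits. C6 gains a bond, and C6 also carries a methylene carbon that stays outside the ring. The varied group hangs on that methylene carbon, one carbon away from a reacting atom. C9 carries only its hydrogen in both members. How much does a change placed there do to the barrier? And what happens at C6, the reacting atom nearest to it, and at the other reacting carbons?

A word on the energies: unless the sentence names something else, read every energy as electronic energy at ωB97M-V/def2-TZVP on geometries from B3LYP-D3(BJ)/def2-SVP in the gas phase and every barrier as measured from the separated molecules. For this pair, going from the acetoxymethyl member to the oxazol-2-yl member lowers the barrier in electronic energy above the separated molecules at ωB97M-V/def2-TZVP//B3LYP-D3(BJ)/def2-SVP in the gas phase by 1.4 kcal/mol, from 1.0 kcal/mol to -0.4 kcal/mol.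

Next I look at each transition state in turn. Charges are IAO charges and bond orders are Wiberg bond orders in the IAO basis, at B3LYP-D3(BJ)/def2-SVP. The group stands on the carbon next to C6, and the bond I ask about next is C1-C6, with C5-C9 beside it. How far has each come in each member? C1-C6 and C5-C9 are about equally far along at the transition state of the acetoxymethyl member. At the transition state of the oxazol-2-yl member, C5-C9 and C1-C6 are about equally far along.

How do the two members compare on those bonds, and on the charges at C1, C5, C6 and C9? The two members are about the same in the share of its change in bond order that C5-C9 has made, the share of its change in bond order that C1-C6 has made, the charge on C5, the charge on C1, the charge on C9 and the charge on C6, all at the transition state. And where on the path do these saddle points stand? The transition state is early in both members.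

Where does the step end, once the ring has closed? The acetoxymethyl member comes to a reaction energy for the acetoxymethyl member of -86.3 kcal/mol in electronic energy between the separate, relaxed molecules of the two sides at ωB97M-V/def2-TZVP//B3LYP-D3(BJ)/def2-SVP in the gas phase. The oxazol-2-yl member comes to a reaction energy for the oxazol-2-yl member of -87.3 kcal/mol in electronic energy between the separate, relaxed molecules of the two sides at ωB97M-V/def2-TZVP//B3LYP-D3(BJ)/def2-SVP in the gas phase.

Back at the barrier, the barrier in electronic energy above the separated molecules at B3LYP-D3(BJ)/def2-SVP in the gas phase for the acetoxymethyl member, -3.0 kcal/mol, and that for the oxazol-2-yl member, -3.5 kcal/mol, are about the same.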